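At the reactant end of the path, before any bond has started to change, there are two molecules, neither yet joined to the other, and the reaction as drawn runs `[CH2:4]=[O+:2][O-:1].CC(=O)/[CH:6]=[CH:9]/N(C)C>>CC(=O)[C@H:6]1[O:1][O:2][CH2:4][C@@H:9]1N(C)C`. As drawn, from left to right, this step is a 1,3-dipolar cycloaddition of a carbonyl oxide to an alkene.

What does the carbonyl oxide `[CH2:4]=[O+:2][O-:1]` bring to the step? It is a chain of three heavy atoms: C4, O2 and O1. C4 is a methylene end, with two hydrogens, joined to O2 by a double bond. O2 carries the formal positive charge. O1, at the other end of the chain, is bonded to O2 alone and carries the formal negative charge.

What does the alkene `CC(=O)/[CH:6]=[CH:9]/N(C)C` bring? Its double bond is C9-C6, and each of these two carbons has one hydrogen. C6 bears an acetyl group, joined through its carbonyl carbon. C9 bears a dimethylamino group, joined through the nitrogen, which has two methyl groups on it. As drawn, the acetyl and dimethylamino groups stand trans across the double bond.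

Which bonds are new? Two bonds form. C4-C9 forms between the methylene end of the carbonyl oxide and the alkene carbon that bears the dimethylamino group. O1-C6 forms between the terminal oxygen and the alkene carbon that bears the acetyl group.

What happens to the bonds already there? As drawn, none of them is lost. C4-O2 drops to a single bond, and C9-C6 drops to a single bond. The bond between the two oxygens is single on both sides of the arrow, and the formal charges on O1 and O2 are gone from the product.

What stands at the other end of the path? The product `CC(=O)[C@H:6]1[O:1][O:2][CH2:4][C@@H:9]1N(C)C` holds a five-membered ring of three carbons and two adjacent oxygens. Going round it, the atoms are C6, O1, O2, C4 and C9, and C9 closes back onto C6. The acetyl group stays on C6 and the dimethylamino group stays on C9, each of these carbons keeps its one hydrogen, and both are drawn as stereocentres. C4 is now a ring methylene, between O2 and C9.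

What shape does the path pass through between these ends? The transition state is exo, with the acetyl carbonyl group s-cis to the reacting C9-C6 double bond.

At B3LYP-D3(BJ)/def2-SVP in the gas phase: electronic energies, counted from the complex of the two partners; a bond's progress is the share made of its change in Wiberg bond order between the path's two ends. 7.3 kcal/mol is the barrier, -40.0 kcal/mol the reaction energy. The saddle point has C4-C9 at 2.16 Å (bond order 0.35) and O1-C6 at 2.25 Å (bond order 0.26). There the two forming bonds have come 30% of their way on the mean; in its class, 66 steps computed alike, the median is 21% and eight of ten lie between 17% and 27%: this step lies over the upper end of that span. Of these steps the half with a reaction energy of -52.5 kcal/mol or under has its saddle points at a median of 20%, the other half at 25%: in this class the bonds have come less far at the saddle points of the more downhill steps; this step is of the less downhill half. Over 154 classes computed alike the classes' saddle points lie at a median of 26% in the most downhill third of the classes, by their median reaction energies (-108.0 kcal/mol to -35.0 kcal/mol), of 39% in the middle third and of 51% in the third at the uphill end (-10.0 kcal/mol to +38.3 kcal/mol); this step's class, at -52.5 kcal/mol, stands in the first third; for related steps textbooks know this direction, the more downhill the earlier the saddle point, as the Hammond postulate. A next step of this step's class has 6 points to allow for around the class's median: eight of ten or more of its steps keep within that; less far the more downhill that next step is. For steps of this kind the more reliable ωB97M-V/def2-TZVP puts the reaction energy about 6 kcal/mol lower than B3LYP-D3(BJ)/def2-SVP does, which would make it about -46 kcal/mol for this step. At ωB97M-V/def2-TZVP the median reaction energy for this step's class would be about -58 kcal/mol in place of -52.5 kcal/mol.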